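Let us start with what is drawn in `CO[C@@H:3]([O:2][CH:1]=[CH2:7])[CH:8]=[CH2:6]`. C3 carries two oxygens, the methoxy group and O2, and it also bears the vinyl group C8 and C6. On the far side of O2 sits a second vinyl group, C1 and C7. Six atoms can therefore close a ring, and the saddle point has them in a chair. C7-C6 forms and O2-C3 breaks. C1-O2 rises to a double bond, C3-C8 rises to a double bond, C7-C1 drops to a single bond and C8-C6 drops to a single bond. What we get is `CO/C=C\CCC=O`, an aldehyde with the methoxy group now on an alkene carbon.

What would one expect from the drawing alone? The forecaster reasoned that the methoxy oxygen would support C3 while its bond to O2 is partly broken. It reasoned that this should bring the barrier below that of the unsubstituted parent. For the reaction energy the forecaster thought that the new carbonyl and the methoxy-bearing alkene would pull toward product. It expected the loss of the stabilisation at the two-oxygen carbon to temper that pull.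

Now we need a convention: barriers are counted from the reactant at its lowest located minimum; unless something else is named they are given in electronic energy, in the gas phase, at M06-2X/def2-TZVP//B3LYP-D3(BJ)/def2-SVP. At this level the chair costs a barrier of 30.9 kcal/mol. On the height, the forecast of 24.0 kcal/mol for the barrier came out 6.9 kcal/mol too low. On the energy of the whole step, the blind forecast of -17.0 kcal/mol for the reaction energy between the separate, relaxed molecules of the two sides at M06-2X/def2-TZVP came out 4.2 kcal/mol too low.

That was bare electronic energy. Zero-point energy is the vibrational energy that every mode keeps even at absolute zero. For our chair, going from electronic energy to electronic energy with zero-point energy lowers the barrier by 1.2 kcal/mol. Enthalpy adds the thermal filling of translations, rotations and vibrations. At this level, going from electronic energy to enthalpy lowers the barrier by 1.6 kcal/mol. Free energy then brings in the entropy term. The calculation gives a barrier of 30.7 kcal/mol in free energy (harmonic, 1 atm) above the reactant at its lowest located minimum at M06-2X/def2-TZVP//B3LYP-D3(BJ)/def2-SVP in the gas phase. Soft vibrations can be handled another way: the entropy of each vibration is a blend of a harmonic oscillator's and a free rotor's, and the softer the vibration, the more of the rotor goes into it. With that treatment the calculation gives a barrier of 30.4 kcal/mol in free energy (low modes after Grimme, 1 atm) above the reactant at its lowest located minimum at M06-2X/def2-TZVP//B3LYP-D3(BJ)/def2-SVP in the gas phase.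

Next, the starting point. Here the calculation gives a barrier of 30.7 kcal/mol in electronic energy above the minimum at the reactant end of the path at M06-2X/def2-TZVP//B3LYP-D3(BJ)/def2-SVP in the gas phase. Then the level of theory: on this one geometry the barrier in electronic energy above the reactant at its lowest located minimum comes to 23.7 kcal/mol at B3LYP-D3(BJ)/def2-SVP, 26.8 kcal/mol at PBE0-D3(BJ)/def2-SVP, 31.7 kcal/mol at ωB97M-V/def2-SVP and 30.9 kcal/mol at M06-2X/def2-TZVP. Finally the medium: going from the gas phase to a conductor-like polarizable continuum model of toluene at B3LYP-D3(BJ)/def2-SVP lowers the barrier by 1.2 kcal/mol, and going from the gas phase to a conductor-like polarizable continuum model of acetonitrile at B3LYP-D3(BJ)/def2-SVP lowers the barrier by 2.2 kcal/mol.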